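Bonds to make, read off `C[C:1](C)=[N+:8]=[N-:3].CS(=O)(=O)/[CH:9]=[CH:7]/C>>CS(=O)(=O)[C@@H:9]1[N:3]=[N:8][C:1](C)(C)[C@H:7]1C`: C1-C7 and N3-C9. No bond on the list breaks outright. C1-N8 drops to a single bond and C7-C9 drops to a single bond, and every atom of the two starting molecules stands in the one product.

Take the diazo compound. C1 carries two methyl groups and no hydrogen, and it is double-bonded to N8. N8 bears the formal plus charge. N3, the terminal nitrogen, bears the formal minus charge. So the chain C1, N8, N3 is a three-atom unit, and each of its two ends takes a new bond.

Now the alkene. C7 carries a methyl group and a hydrogen, C9 carries the methylsulfonyl group and a hydrogen, and a double bond joins the two. These two carbons take up the ends of the chain: the carbon with the methyl group goes to C1, and the carbon with the sulfonyl group goes to the terminal nitrogen.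

Count the bonds in the drawn product `C[C@H:7]1[C@H:9](S(C)(=O)=O)[N:3]=[N:8][C:1]1(C)C`. C1 has its two methyl groups, N8 and C7. C7 has its methyl group, a hydrogen, C1 and C9. C9 has the sulfonyl group, a hydrogen, C7 and N3. N3 and N8 are drawn with a double bond between them. The drawn ring has five members, the formal charges are gone, and C7 and C9 are both stereocentres.

How high does the barrier for this ring closure come out?

Energies are electronic, at B3LYP-D3(BJ)/def2-SVP; the barrier is counted from the complex of the two partners; each number in a solvent rests on single points at the gas-phase geometries and is set against the gas phase; 0.5 kcal/mol or less counts as about the same. The calculation gives this step a barrier of 11.8 kcal/mol in the gas phase. At the saddle point the reacting atoms C1, N8, N3, C9 and C7 form a ring of five atoms. Acetonitrile lowers the barrier by 0.8 kcal/mol in the conductor-like model and lowers it by 0.9 kcal/mol in SMD. Toluene lowers the barrier by 0.5 kcal/mol in the conductor-like model and lowers it by 0.4 kcal/mol in SMD: both count as about the same as in the gas phase. Acetonitrile and toluene leave the barrier about where the other does, 0.3 kcal/mol apart, both in the conductor-like model. The charges are IAO charges. The labelled atoms are C1, the diazo carbon with the two methyl groups, N8 and N3, the middle and terminal nitrogens, and C7 and C9, the alkene carbons with the methyl and the methylsulfonyl groups; at them C1-C7 and N3-C9 form, and C1-N8 and C7-C9 drop to single bonds. The labelled atoms bear about as much charge, whatever its sign, at the transition state as at the reactant end of the path. In every 100 steps computed alike whose labelled atoms bear about as much charge, signs aside, at the transition state, acetonitrile in the conductor-like model lowers the barrier in 51, raises it in 16 and leaves it about the same in 33: this step belongs to the 51 with the lower barrier; in SMD acetonitrile lowers this step's barrier.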